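On the left of `COc1cccc([N@@+:8](C)([CH2:7][C:6]#[CH:9])[O-:2])c1>>COc1cccc([N:8](C)[O:2][CH:9]=[C:6]=[CH2:7])c1`, N8 carries four groups: a methyl group, a phenyl group with a methoxy group meta to N8, the oxygen O2 with its formal negative charge, and the methylene carbon C7 of a propargyl chain. The step drawn here, read from left to right, is a [2,3] shift of propargylamine N-oxides to O-allenyl hydroxylamines. N8 bears a formal positive charge and is drawn with a defined configuration. C7 bears two hydrogens and is joined to C6, which is linked by a triple bond to the terminal carbon C9, the bearer of one hydrogen. The atoms O2, N8, C7, C6 and C9 make up a chain in the reactant, with O2 at one end and C9 at the other. Between these two end atoms, C9-O2 forms, and C7-N8 breaks. In the product, neither N8 nor O2 carries a formal charge, and N8 bears three groups with no configuration marked. C6-C7 rises to a double bond, and C9-C6, drawn triple in the reactant, is drawn double in the product. The two double bonds meet at C6, the middle atom of an allene whose ends are C9, bearing O2, and the methylene carbon C7. Every barrier here is an electronic energy at B3LYP-D3(BJ)/def2-SVP; a barrier is counted from the reactant at its lowest located minimum; nothing was optimised in a solvent model: the gas-phase geometries are kept, and the energy in such a model is computed on them as they are. In the gas phase this step's barrier is 12.3 kcal/mol; in a conductor-like polarizable continuum model of toluene it is 13.6 kcal/mol: a change of +1.3 kcal/mol. In the class as counted, 36 steps, a median shift of +1.6 kcal/mol is found, and a span of +1.1 kcal/mol to +2.5 kcal/mol for eight of ten; this step is one of the counted; it lies within that span. As for a further step of this class, add 1.6 kcal/mol to its barrier in the gas phase to estimate the one in the conductor-like model of toluene, the margin being 0.9 kcal/mol, the farthest that the span runs from its median; the margin tells how well the one medium's barrier can stand in for the other's, nothing on the continuum model's accuracy; at 0.9 kcal/mol the margin is over half of the median's 1.6 kcal/mol: the rule says which way the barrier shifts rather than how far. Taking this step as the case, 12.3 kcal/mol plus 1.6 kcal/mol is 13.9 kcal/mol; computed in the conductor-like model of toluene, the barrier is 13.6 kcal/mol; the gap, 0.3 kcal/mol, lies inside the margin; with nothing added the gap would be 1.3 kcal/mol. B3LYP-D3(BJ)/def2-SVP puts this step's gas-phase barrier too low: on the same geometries ωB97M-V/def2-TZVP gives 22.2 kcal/mol.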